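The propanoyl member is drawn as `CCC(=O)[C:9]1=[C:10](c2ccccc2)[O:1][C:6](=[O:7])[C:8]1=[O:2]>>CCC(=O)[C:9]([C:10](c1ccccc1)=[O:1])=[C:8]=[O:2].[C-:6]#[O+:7]` and the ethoxycarbonyl member as `CCOC(=O)[C:9]1=[C:10](c2ccccc2)[O:1][C:6](=[O:7])[C:8]1=[O:2]>>CCOC(=O)[C:9]([C:10](c1ccccc1)=[O:1])=[C:8]=[O:2].[C-:6]#[O+:7]`. The pair shown is made of two reactions of a single class: from left to right as drawn, a loss of carbon monoxide from a furan-2,3-dione to an alpha-oxoketene each time.

One oxygen atom separates the two structures: in the ethoxycarbonyl group it links the carbonyl carbon to the ethyl chain, and in the propanoyl group that carbonyl carbon carries the ethyl chain directly. In the propanoyl member and the ethoxycarbonyl member alike, the left-hand side is one molecule, built on a five-membered ring of four carbon atoms and one oxygen atom. The right-hand side is two molecules, the alpha-oxoketene and carbon monoxide. Two bonds are gone on the right-hand side, O1-C6 and C6-C8, and C6 with O7 stands there as carbon monoxide, in which C6-O7 rises to a triple bond. The right-hand side holds no bond between atoms that are unbonded on the left-hand side. In the organic product, O1-C10 rises to a double bond and C9-C10 drops to a single bond. C8-C9 rises to a double bond, and C9, C8 and O2 form the ketene unit. The varied group is attached through its carbonyl carbon to C9 on both sides, so it sits on an atom whose bonds change. On the left-hand side, C9 lies next to C8 and C10, and two bonds from C6 and from O1.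

The four numbers rest on the structures optimised at B3LYP-D3(BJ)/def2-SVP; for both members the reaction energy is taken between the separate, relaxed molecules of the two sides, right-hand side less left-hand side; a difference of 1.0 kcal/mol or less is too close to call; above that, the lower reaction energy is the more negative or less positive one; only the level changes; the reaction energies stay electronic and in the gas phase. For the reaction energy at M06-2X/def2-TZVP the calculation returns 11.3 kcal/mol for the propanoyl member and 12.5 kcal/mol for the ethoxycarbonyl member, so that the propanoyl member lies 1.2 kcal/mol lower. The propanoyl member has a reaction energy of 11.0 kcal/mol at ωB97M-V/def2-TZVP, the ethoxycarbonyl member one of 12.2 kcal/mol; the propanoyl member's reaction energy is the lower of the two, by 1.2 kcal/mol. The difference, the ethoxycarbonyl member's reaction energy less the propanoyl member's, is itself a reaction energy: that of a formal exchange, the ethoxycarbonyl member's reaction run forwards and the propanoyl member's run backwards. From M06-2X/def2-TZVP to ωB97M-V/def2-TZVP, -0.3 kcal/mol is the shift of the propanoyl member's reaction energy and -0.3 kcal/mol that of the ethoxycarbonyl member's: the difference stays at +1.2 kcal/mol, the same to the tenth. For 345 pairs from 238 reactions of the class, a pair's difference changes by a median of 0.2 kcal/mol, against 0.6 kcal/mol for a reaction energy alone, both as sizes; in eight pairs out of ten the change is 0.7 kcal/mol or less; of 197 pairs with a lower member at M06-2X/def2-TZVP, that member is still the lower at ωB97M-V/def2-TZVP in 184, the other one in none, and the call is too close in 13; this pair was itself counted. For one more pair from the class, the difference at M06-2X/def2-TZVP is kept as the estimate at ωB97M-V/def2-TZVP, with 0.7 kcal/mol either way covering eight cases out of ten; the ranking is kept in 184 of 197 ranked pairs; single reaction energies are shifted at least twice as much, 0.6 kcal/mol against 0.2 kcal/mol in the median; whether either level is right in itself, these counts do not say. In this pair the difference is the same to the tenth at both settings, within the rule's 0.7 kcal/mol; the propanoyl member stays the lower member, at M06-2X/def2-TZVP and at ωB97M-V/def2-TZVP.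

How often such an estimate holds was counted on some computed cases of the class; for further cases it may hold less often.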